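Which bonds have to be made and broken in `C[C:8]1=[CH:6][C:4](=O)[C:2]1(O)O>>C[C:8]([CH:6]=[C:4]=O)=[C:2](O)O`, and how high is the barrier of this step? The steps of its class are taken from two public data sets and computed anew: those in which the same pattern of bonds between the same elements forms, breaks and changes in order. C2-C4 has to break, and it is the one bond that breaks. No two atoms that stand apart in the reactant become bonded, so the making of bonds here is a gain of order between atoms already joined. C2-C8 rises to a double bond, C4-C6 rises to a double bond, and C8-C6 drops to a single bond.

The reactant is a cyclobutenone, a carbocycle of four atoms. C4 is the carbonyl carbon, with its oxygen doubly bonded, and it is singly bonded to C2 and to C6. C6 carries one hydrogen and is doubly bonded to C8. C8 carries a methyl group and is singly bonded to C2. C2 is a saturated carbon and carries two hydroxyl groups. The methyl group, the two hydroxyl groups and the carbonyl oxygen all lie outside the list of bonds that change. Reactant and product are isomers, and no hydrogen moves: each hydroxyl hydrogen stays on its oxygen, and C6 keeps its hydrogen.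

The product is an open-chain vinylketene with no ring, and C2 and C4 are the two ends of its carbon chain. C4 now bears two double bonds, one to C6 and one to its oxygen, which make up the ketene unit. C2 now bears a double bond to C8 beside its two hydroxyl groups.

Barriers from the minimum at the reactant end of the path, in electronic energy, in the gas phase, on geometries optimised at B3LYP-D3(BJ)/def2-SVP. This step's barrier is 33.2 kcal/mol at M06-2X/def2-TZVP and 34.2 kcal/mol at ωB97M-V/def2-TZVP: it moves by +1.0 kcal/mol. Of its class 40 steps are computed alike: for them that move has a median of +0.7 kcal/mol, and eight of ten lie between 0.0 kcal/mol and +1.0 kcal/mol: this step lies at the upper edge of that span. For a next step of this class computed alike: add the class's median to the barrier at M06-2X/def2-TZVP and allow for 0.7 kcal/mol: in eight of ten or more of these steps the sum lay that near the barrier at ωB97M-V/def2-TZVP. On this step itself 33.2 kcal/mol with the median added gives 33.9 kcal/mol, 0.3 kcal/mol from the 34.2 kcal/mol at ωB97M-V/def2-TZVP: within that allowance; with nothing added the two barriers lie 1.0 kcal/mol apart; this step is one of the 40 steps counted.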